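For the step `C/[N:3]=[C:9](\c1cccc([N+](=O)[O-])c1)[N:7]=[N+:5]=[N-:6]>>C[n:3]1[c:9](-c2cccc([N+](=O)[O-])c2)[n:7][n:5][n:6]1`, how far along its path does the saddle point lie, how does that position go with the reaction energy, inside the class of the step and from class to class, and does this step go with its class?

The bond to be made is N3-N6, between the nitrogen that carries the methyl group and the terminal nitrogen of the azide group. As drawn, no bond has to be broken outright, and every pair of atoms bonded in the reactant is still bonded in the product. The new bond links the two ends of a chain of five atoms: N3, C9, N7, N5 and N6. As drawn, from left to right, this step is an azide-tetrazole ring closure.

The reactant is an open chain. At one end, N3 carries the methyl group and is double-bonded to C9. C9 carries the aryl group and, as its third neighbour, N7, the azide nitrogen bonded to carbon. N5 is the central azide nitrogen, with a formal positive charge, and N6 is the terminal one, with a formal negative charge. The aryl group is a benzene ring with a nitro group meta to the ring carbon bonded to C9. N7, N5 and N6 carry no substituent.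

The product is a tetrazole, a five-membered ring of four nitrogens and one carbon, with the methyl group on one ring nitrogen and the nitrophenyl group on the ring carbon. Going round that ring from N3, one meets C9, N7, N5 and N6, and N3-N6 is the new bond. Written with alternating bonds in the ring, C9-N7 rises to a double bond, and N3-C9 and N7-N5 each drop to a single bond. N5-N6, drawn double in the azide group, becomes a ring bond between the same two atoms. The formal charges on N5 and N6 are gone in the product, and the nitro group keeps its own pair. N3, with its methyl group, has N6 and C9 as ring neighbours in the product, and C9, with the nitrophenyl group, has N3 and N7.

Counted from the minimum at the reactant end of the path, the energies are electronic, at B3LYP-D3(BJ)/def2-SVP in the gas phase; how far a bond has come is measured by the share made of its change in Wiberg bond order from end to end of the path. The barrier comes to 13.0 kcal/mol, the reaction energy to -18.1 kcal/mol. At the saddle point N3-N6 measures 2.19 Å (bond order 0.32). 23%: so far the forming bond has come at the saddle point; over 382 steps of the class, computed alike, the median is 36%, and the middle eight tenths run from 23% to 39%: this step lies at the lower edge of that span, within a point of its end. Halved at the median of their reaction energies, +0.9 kcal/mol, these steps show a median of 25% at the saddle points of the half with the lower reaction energies and of 38% in the other half: in this class the bonds have come less far at the saddle points of the steps with the lower reaction energies; this step is of the half with the lower reaction energies. Taken class by class, 87 classes computed alike: the classes' saddle points lie at a median of 27% in the third with the most downhill median reaction energies (-107.9 kcal/mol to -31.5 kcal/mol), 39% in the middle third, 51% in the third at the uphill end (-9.5 kcal/mol to +39.7 kcal/mol); this step's class, at +0.9 kcal/mol, belongs to the last third; for related steps textbooks know this direction, the more downhill the earlier the saddle point, as the Hammond postulate. Eight of ten or more of the steps of this step's class keep within 13 points of its median; allow for as much on a next step of the class; less far the lower that next step's reaction energy. At the more reliable ωB97M-V/def2-TZVP the median reaction energy for this step's class would be about -5 kcal/mol in place of +0.9 kcal/mol, so over half of the steps counted for it are downhill, not uphill.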